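What do people mean by "the barrier" of this reaction, when one saddle point can carry several numbers?

Begin with the ring of atoms in which the bonds change, and look for it in the step as drawn: `CC/[CH:8]=[N+:4](/C)[O-:3].C[C:6](CC#N)=[CH2:2]>>CC[C@@H:8]1[N:4](C)[O:3][C@@:6](C)(CC#N)[CH2:2]1`

As drawn, from left to right, this step is a 1,3-dipolar cycloaddition of a nitrone to an alkene.

On the left, C8 carries an ethyl group and a hydrogen and is double-bonded to N4. N4 bears a methyl group and a formal positive charge, and it is joined to O3, which bears a formal negative charge. In the other molecule, C2 is a methylene end, double-bonded to C6. C6 holds a methyl group and a methylene that bears the cyano group.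

Now follow the atoms across the arrow. C8-C2 and O3-C6 are the new bonds. C8-N4 drops to a single bond, and C2-C6 drops to a single bond too. At the saddle point, C8, N4, O3, C6 and C2 form a ring of five atoms, and with the methyl group on the alkene as the reference its shape is exo.

That gives us our questions. How high does this saddle point stand? How does its height move with the method that assigns the energy, and with the surroundings? And where does the step end?

A barrier is a difference between two energies, so we fix the terms of that difference at the start: unless the sentence names something else, read every energy as electronic energy at ωB97M-V/def2-TZVP on geometries from B3LYP-D3(BJ)/def2-SVP in the gas phase and every barrier as measured from the separated molecules. For this saddle point the calculation gives a barrier of 12.8 kcal/mol above the separated molecules, in electronic energy at ωB97M-V/def2-TZVP//B3LYP-D3(BJ)/def2-SVP in the gas phase.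

Now hold the geometries still and change only the method that assigns the energy. Side by side, the barrier in electronic energy above the separated molecules in the gas phase, always with the saddle point and the minima on both sides as optimised at B3LYP-D3(BJ)/def2-SVP, comes to 6.6 kcal/mol at B3LYP-D3(BJ)/def2-SVP, 6.4 kcal/mol at B3LYP-D3(BJ)/6-31G(d), 8.8 kcal/mol at M06-2X/6-31G(d), 12.3 kcal/mol at ωB97X-D/6-311+G(d,p) and 12.8 kcal/mol at ωB97M-V/def2-TZVP.

Each of these can also be held against the method that built the geometries. Taking them in turn, set against B3LYP-D3(BJ)/def2-SVP, B3LYP-D3(BJ)/6-31G(d)//B3LYP-D3(BJ)/def2-SVP moves the barrier, counted from the separated molecules, by 0.2 kcal/mol: the two values count as about the same; both barriers are in electronic energy in the gas phase. Next, set against B3LYP-D3(BJ)/def2-SVP, M06-2X/6-31G(d)//B3LYP-D3(BJ)/def2-SVP raises the barrier, counted from the separated molecules, by 2.2 kcal/mol; both barriers are in electronic energy in the gas phase. Then, set against B3LYP-D3(BJ)/def2-SVP, ωB97X-D/6-311+G(d,p)//B3LYP-D3(BJ)/def2-SVP raises the barrier, counted from the separated molecules, by 5.7 kcal/mol; both barriers are in electronic energy in the gas phase.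

What about the surroundings? Four settings answer that question for this saddle point. In the first, at B3LYP-D3(BJ)/def2-SVP, in electronic energy, a conductor-like polarizable continuum model of acetonitrile in place of the gas phase raises the barrier, counted from the separated molecules, by 5.2 kcal/mol. In the second, at B3LYP-D3(BJ)/def2-SVP, in electronic energy, the SMD (solvation model based on density) continuum model of acetonitrile in place of the gas phase raises the barrier, counted from the separated molecules, by 4.8 kcal/mol. In the third, at B3LYP-D3(BJ)/def2-SVP, in electronic energy, a conductor-like polarizable continuum model of toluene in place of the gas phase raises the barrier, counted from the separated molecules, by 2.7 kcal/mol. In the fourth, at B3LYP-D3(BJ)/def2-SVP, in electronic energy, the SMD (solvation model based on density) continuum model of toluene in place of the gas phase raises the barrier, counted from the separated molecules, by 3.0 kcal/mol.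

That leaves the far side of the saddle point, where the five atoms stand in the closed ring of the product.

The step shows a reaction energy of -18.4 kcal/mol between the minima at the two ends of the path, in electronic energy at B3LYP-D3(BJ)/def2-SVP in the gas phase.

The path has a reaction energy of -24.2 kcal/mol between the minima at the two ends of the path, in electronic energy at ωB97M-V/def2-TZVP//B3LYP-D3(BJ)/def2-SVP in the gas phase.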